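The bonds at stake are read off `O=[c:8]1[o:7][c:5](-c2cccc(F)c2)[n:9][n:4]1C1CC1>>O=[C:8]=[O:7].Fc1cccc([C:5]#[N+:9][N-:4]C2CC2)c1`: C5-O7 breaks and N4-C8 breaks, and no bond forms between atoms that were apart. The drawn reactant has a five-membered ring of N4, C8, O7, C5 and N9. C8 carries the exocyclic oxygen, C5 the fluorinated benzene ring and N4 the cyclopropyl group. With both ring bonds cut, O7, C8 and the exocyclic oxygen leave as one molecule, and C8-O7 rises to a double bond. C5, N9 and N4 stay in the other molecule, `Fc1cccc([C:5]#[N+:9][N-:4]C2CC2)c1`, with formal charges on N9 and N4, and C5-N9 rises to a triple bond. As drawn, from left to right, this step is a loss of carbon dioxide from a 1,3,4-oxadiazol-2(3H)-one to a nitrile imine.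

Where do the structures come from? The saddle point and the minima on both sides were optimised at B3LYP-D3(BJ)/def2-SVP. Every other level below is a single point on those geometries. What has to be known next? How much does a change of basis set shift the barrier, how much does the dispersion term shift it, and how much does another functional? Which way does each shift go? Throughout, energies are given in electronic energy at B3LYP-D3(BJ)/def2-SVP in the gas phase and a barrier is counted from the reactant at its lowest located minimum, unless something else is named.

The first single point swaps the basis set and leaves off the dispersion term. Set against B3LYP-D3(BJ)/def2-SVP, B3LYP/6-31G(d)//B3LYP-D3(BJ)/def2-SVP moves the barrier, counted from the reactant at its lowest located minimum, by 0.7 kcal/mol: the two values count as about the same; both barriers are in electronic energy in the gas phase. What of the dispersion term alone, with the basis set kept? At B3LYP-D3(BJ)/def2-SVP, in electronic energy, the D3(BJ) dispersion term moves the barrier, counted from the reactant at its lowest located minimum, by 0.1 kcal/mol: the two values count as about the same. And what if the basis set alone is changed, with the dispersion term kept? Set against B3LYP-D3(BJ)/def2-SVP, B3LYP-D3(BJ)/def2-TZVP//B3LYP-D3(BJ)/def2-SVP lowers the barrier, counted from the reactant at its lowest located minimum, by 2.8 kcal/mol; both barriers are in electronic energy in the gas phase. Then comes the other functional, on the basis set of the optimisation. Set against B3LYP-D3(BJ)/def2-SVP, PBE0-D3(BJ)/def2-SVP//B3LYP-D3(BJ)/def2-SVP raises the barrier, counted from the reactant at its lowest located minimum, by 6.2 kcal/mol; both barriers are in electronic energy in the gas phase.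

A shift is a difference, and the sceptic also asks for the values behind it. How high is the barrier itself at each level, taken in the same order? Level after level on the same structures (the saddle point and the minima on both sides, from B3LYP-D3(BJ)/def2-SVP), the barrier in electronic energy above the reactant at its lowest located minimum in the gas phase reads 55.7 kcal/mol at B3LYP-D3(BJ)/def2-SVP, 56.4 kcal/mol at B3LYP/6-31G(d), 55.6 kcal/mol at B3LYP/def2-SVP, 52.9 kcal/mol at B3LYP-D3(BJ)/def2-TZVP and 61.9 kcal/mol at PBE0-D3(BJ)/def2-SVP.

One more quantity remains to be asked about. What does each level give for the energy between the separate molecules of the two sides? The starting entry is a reaction energy that comes to 48.2 kcal/mol in electronic energy between the separate, relaxed molecules of the two sides at B3LYP-D3(BJ)/def2-SVP in the gas phase. The first single point brings a reaction energy that comes to 43.7 kcal/mol in electronic energy between the separate, relaxed molecules of the two sides at B3LYP/6-31G(d)//B3LYP-D3(BJ)/def2-SVP in the gas phase. With the basis set of the optimisation and the dispersion term left off, there is a reaction energy that comes to 43.2 kcal/mol in electronic energy between the separate, relaxed molecules of the two sides at B3LYP/def2-SVP//B3LYP-D3(BJ)/def2-SVP in the gas phase. Keeping the dispersion term and changing the basis set gives a reaction energy that comes to 40.4 kcal/mol in electronic energy between the separate, relaxed molecules of the two sides at B3LYP-D3(BJ)/def2-TZVP//B3LYP-D3(BJ)/def2-SVP in the gas phase. The other functional closes the series with a reaction energy that comes to 56.3 kcal/mol in electronic energy between the separate, relaxed molecules of the two sides at PBE0-D3(BJ)/def2-SVP//B3LYP-D3(BJ)/def2-SVP in the gas phase. Outside that comparison, ωB97M-V/def2-TZVP, which benchmarks usually find more accurate, gives this step a barrier of 62.4 kcal/mol on the same geometries. ωB97M-V/def2-TZVP also gives this step a reaction energy of +51.8 kcal/mol, though it may overshoot there.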